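Which bonds have to be made and which broken, by their atom labels, in `CO[C:9](C)=[C:2]=O.c1csc([CH:1]=[O:6])c1>>CO[C@@:9]1(C)[C:2](=O)[O:6][C@@H:1]1c1cccs1`?

The step drawn here, read from left to right, is a [2+2] cycloaddition of a ketene with a carbonyl compound to a beta-lactone.

Two bonds form: C9-C1 and C2-O6. Each joins a carbon or oxygen of one molecule to an atom of the other. Two double bonds change as well: C9-C2 drops to a single bond, and C1-O6 drops to a single bond. No atom leaves, and the product holds every atom of both reactants.

What is the first molecule at these atoms? `CO[C:9](C)=[C:2]=O` is the ketene. C9 is double-bonded to C2, and C2 is in turn double-bonded to an oxygen atom that keeps its place throughout the step. C9 carries a methoxy group and a methyl group and has no hydrogen. C2 carries nothing beyond C9 and that oxygen.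

What is the second molecule? `[O:6]=[CH:1]c1cccs1` is an aldehyde on a thiophene ring. C1 is the aldehyde carbon: it bears one hydrogen and is attached to a ring carbon next to the sulfur atom. O6 is the aldehyde oxygen, double-bonded to C1. The five-membered ring, with four carbons and one sulfur, has no part in the bonds that change.

What is new in `CO[C@@:9]1(C)[C:2](=O)[O:6][C@@H:1]1c1cccs1`? A four-membered ring of C9, C2, O6 and C1. C2 is now a carbonyl carbon bound to the ring oxygen O6. C9 bears the methoxy and methyl groups beside its two ring bonds, C1 bears the hydrogen and the thiophene ring, and both are stereocentres as drawn.

The geometries come from B3LYP-D3(BJ)/def2-SVP; the barriers, electronic energies in the gas phase, count from the separated molecules. +6.8 kcal/mol: by so much this step's barrier moves from B3LYP-D3(BJ)/def2-SVP, 8.3 kcal/mol, to ωB97M-V/def2-TZVP, 15.1 kcal/mol. In its class, 357 steps computed alike, the same change comes to +4.8 kcal/mol in the median and to between +3.5 kcal/mol and +6.6 kcal/mol in eight of ten: this step lies over the upper end of that span. For a next step of this class computed alike: add the class's median to the barrier at B3LYP-D3(BJ)/def2-SVP and allow for 1.8 kcal/mol: so near the sum came to the barrier at ωB97M-V/def2-TZVP in eight of ten or more of these steps. This step's own sum, 13.1 kcal/mol, misses its barrier at ωB97M-V/def2-TZVP by 2.0 kcal/mol: more than the allowance.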